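Which bonds does the step `c1cc[c:9]([O:2]/[CH:1]=[N:7]/c2ccco2)cc1>>c1cc[c:9]([N:7](c2ccco2)[CH:1]=[O:2])cc1` make and break, and what stands on each of its two sides?

The step drawn here, read from left to right, is a Chapman rearrangement.

The bond to be made is C9-N7, and the bond to be broken is C9-O2. C9 is the ring carbon of a phenyl group that carries O2 on the left and N7 on the right, and no other atom of that six-membered ring takes part in either change. The left side is one molecule, an imidate: O2 links C9 to C1, and C1 is doubly bonded to N7. The right side is also one molecule, a formamide, and it is an isomer of the left side. Here N7 is a tertiary amide nitrogen, and O2 is a carbonyl oxygen with C1 as its sole partner. The drawing also rewrites the two bonds at C1. O2-C1, single on the left, rises to a double bond. C1-N7, double on the left, drops to a single bond. C1 bears one hydrogen, which makes it a formyl carbon on the right. N7 bears a five-membered furan ring, attached through the ring carbon next to the ring oxygen. The phenyl group bears no further substituent.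

The geometries, the harmonic frequencies and the energies all come from one level, B3LYP-D3(BJ)/def2-SVP in the gas phase; both reaction energies are taken between the reactant and the product, each at its lowest located minimum, the reactant side's energy being taken off the product side's; throughout this class one molecule becomes another.

This step's reaction energy is -14.2 kcal/mol in electronic energy and -13.9 kcal/mol with zero-point energy: a correction of +0.3 kcal/mol.

Zero-point energy is what vibrations hold even at absolute zero; as many molecules leave as entered, and what changes is how stiff the vibrations are.

Over 14,077 computed steps of every class in which one molecule becomes another (up to 26 non-hydrogen atoms), around a median of 0.0 kcal/mol, four in five of the corrections lie from -0.9 kcal/mol to +1.8 kcal/mol; without a class to go by, the estimate is the electronic reaction energy itself, give or take 1.8 kcal/mol.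

Among 151 counted steps of this class the median correction is +0.6 kcal/mol; +0.3 kcal/mol to +0.8 kcal/mol holds four in five; the step told here stands at the lower end of that range.

With the class known, add 0.6 kcal/mol to a further step's electronic reaction energy to get the one with zero-point energy, with a margin of 0.3 kcal/mol, as far as that range reaches from the median; neither margin says how accurate a reaction energy is at this level: each measures the spread of the correction.

This step by the coarser rule: -14.2 kcal/mol unchanged, against -13.9 kcal/mol from the calculation, a gap of 0.3 kcal/mol, inside that rule's margin of 1.8 kcal/mol.

The class's rule, worked likewise: -14.2 kcal/mol plus 0.6 kcal/mol gives -13.6 kcal/mol, 0.3 kcal/mol from the computed -13.9 kcal/mol, inside the class's margin of 0.3 kcal/mol; here the two rules come equally near.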